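`CN(C)C(=O)[C:1]1=[CH:9][CH2:12][CH2:3][CH:8]=[CH:7]1.[CH:11]#[CH:10]`

You have two bonds to make, H12-C11 and H3-C10, and two to break, H12-C12 and C3-H3, and the carbons of all four carry their labels in the reaction as drawn: `CN(C)C(=O)[C:1]1=[CH:9][CH2:12][CH2:3][CH:8]=[CH:7]1.[CH:11]#[CH:10]>>CN(C)C(=O)[c:1]1[cH:9][cH:12][cH:3][cH:8][cH:7]1.[CH2:11]=[CH2:10]`. The step drawn here, read from left to right, is a transfer of two hydrogens from a cyclohexadiene to an alkyne, drawn as one step.

Read the ring on the left with me. It has six carbons. C1 carries the dimethylamide group and is double-bonded to C9; C7 is joined to C1 and double-bonded to C8. Between C9 and C8 stand C12 and C3, two ring methylene carbons bonded to each other, and these are the carbons that give up hydrogen: H12 leaves C12, H3 leaves C3. The alkyne has just C11 and C10, joined by a triple bond, each with one hydrogen of its own. H12 goes to C11 and H3 goes to C10, so each alkyne carbon takes one hydrogen. On the right you then have `CN(C)C(=O)[c:1]1[cH:9][cH:12][cH:3][cH:8][cH:7]1`, whose ring has lost those two hydrogens, and `[CH2:11]=[CH2:10]`, where C11-C10 is a double bond as drawn. Notice that C12-C3 gains double-bond character in the ring.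

Two conventions for everything that comes next. Unless something else is named, an energy here is an electronic energy at B3LYP-D3(BJ)/def2-SVP in the gas phase and a barrier is counted from the complex of the two partners. By bond order is meant the Wiberg bond order in the IAO basis, by charge the IAO charge. The path has a single stage.

Take H12 on C12 and H3 on C3 as your marks: in the calculation, once 26% of the stretch of the path in which the bonds change lies behind, the electronic energy at B3LYP-D3(BJ)/def2-SVP in the gas phase has come to 19.8 kcal/mol above the complex of the two partners; H12-C11 measures 1.75 Å (bond order 0.10), H3-C10 measures 1.76 Å (0.10), H12-C12 measures 1.12 Å (0.82), C3-H3 measures 1.12 Å (0.83).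

How high is the top of the climb? The calculation gives a barrier of 26.6 kcal/mol above the complex of the two partners, in electronic energy at B3LYP-D3(BJ)/def2-SVP in the gas phase. Right beside it stands a barrier of 36.1 kcal/mol above the complex of the two partners, in electronic energy at ωB97M-V/def2-TZVP//B3LYP-D3(BJ)/def2-SVP in the gas phase.

Where does the transition state lie? The transition state comes at 49% of the stretch of the path in which the bonds change. How far have the four bonds come on their way there? Early or late is judged here by the bond orders: on average the four forming and breaking bonds have come 34% of their way at the transition state (early under 40%, late over 60%), which makes it early; the place on the way, in per cent of the stretch, is a second measure.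

Do H12-C11 and H3-C10 change one after the other, or together? Along the path H12-C11 and H3-C10 change together. And the two bonds that break, H12-C12 and C3-H3? Along the path H12-C12 and C3-H3 change together. At what point has each new bond made half of its change? H12-C11 has made half of its change by 56% of the stretch of the path in which the bonds change, and H3-C10 has made half of its change by 57% of that stretch. And each bond that breaks? H12-C12 has made half of its change by 55% of that stretch, and C3-H3 has made half of its change by 56% of that stretch.

Now look again at H12 and H3, and at C11 and C10: on the computed path, once 100% of the stretch of the path in which the bonds change lies behind, the electronic energy at B3LYP-D3(BJ)/def2-SVP in the gas phase has come to 34.3 kcal/mol below the complex of the two partners; H12-C11 measures 1.08 Å (bond order 0.90), H3-C10 measures 1.08 Å (0.90), H12-C12 measures 1.86 Å (0.05), C3-H3 measures 1.86 Å (0.05). From the point at 100% of that stretch the energy has 21.6 kcal/mol yet to fall to the minimum at the product end of the path. The calculation gives a reaction energy of -55.9 kcal/mol between the minima at the two ends of the path, in electronic energy at B3LYP-D3(BJ)/def2-SVP in the gas phase.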